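Student: When people quote "the barrier" of a step like this one, which number do they mean?

Tutor: Start with the bonds that change in `C[CH:2]=[C:6]=O.C1COC([CH:4]=[O:1])O1>>C[C@@H:2]1[C:6](=O)[O:1][C@@H:4]1C1OCCO1`. C2-C4 forms and C6-O1 forms; C2-C6 drops to a single bond and C4-O1 drops to a single bond. As drawn, from left to right, this step is a [2+2] cycloaddition of a ketene with a carbonyl compound to a beta-lactone. The ketene carries the methyl group on C2 and its oxygen on C6, and the other partner brings its carbonyl group as C4 and O1. In the product, C6 is bonded to C2, to O1 and to its own carbonyl oxygen, and C4 is bonded to C2 and to O1. The product as drawn carries a new ring of four atoms.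

So two questions are open. How high does the step stand between these structures? And is that height one number, or does it depend on what we count?

Unless something else is named, an energy here is an electronic energy at ωB97M-V/def2-TZVP on geometries from B3LYP-D3(BJ)/def2-SVP in the gas phase, and a barrier is counted from the separated molecules. In those terms the calculation finds a barrier in electronic energy above the separated molecules at ωB97M-V/def2-TZVP//B3LYP-D3(BJ)/def2-SVP in the gas phase that comes to 21.7 kcal/mol. That bare figure is the bottom of a ladder, and we can go up it one kind of energy at a time.

Take the zero-point energy next. Here the step has a barrier in electronic energy with zero-point energy above the separated molecules at ωB97M-V/def2-TZVP//B3LYP-D3(BJ)/def2-SVP in the gas phase that comes to 23.2 kcal/mol.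

Enthalpy is the next rung. Going from electronic energy to enthalpy at B3LYP-D3(BJ)/def2-SVP in the gas phase moves the barrier, counted from the separated molecules, by 0.8 kcal/mol, which counts as about the same, and the step stands with a barrier in enthalpy above the separated molecules at ωB97M-V/def2-TZVP//B3LYP-D3(BJ)/def2-SVP in the gas phase that comes to 22.5 kcal/mol.

On the rung above that, going from electronic energy to free energy (harmonic, 1 atm) at B3LYP-D3(BJ)/def2-SVP in the gas phase raises the barrier, counted from the separated molecules, by 14.1 kcal/mol, leaving the step with a barrier in free energy (harmonic, 1 atm) above the separated molecules at ωB97M-V/def2-TZVP//B3LYP-D3(BJ)/def2-SVP in the gas phase that comes to 35.8 kcal/mol.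

The treatment after Grimme places each vibration's entropy between that of a harmonic oscillator and that of a free rotor, closer to the rotor the softer the vibration, while zero-point energy and enthalpy stay harmonic. With that treatment the step has a barrier in free energy (low modes after Grimme, 1 atm) above the separated molecules at ωB97M-V/def2-TZVP//B3LYP-D3(BJ)/def2-SVP in the gas phase that comes to 36.3 kcal/mol.

Last on the ladder comes the standard state. The two counterparts are a barrier in free energy (harmonic, 1 M) above the separated molecules at ωB97M-V/def2-TZVP//B3LYP-D3(BJ)/def2-SVP in the gas phase that comes to 33.9 kcal/mol and a barrier in free energy (low modes after Grimme, 1 M) above the separated molecules at ωB97M-V/def2-TZVP//B3LYP-D3(BJ)/def2-SVP in the gas phase that comes to 34.4 kcal/mol.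

All of these belong to one and the same saddle point, and each is correct once its kind of energy is named. What remains is where the step leads. The step leads to a -33.4 kcal/mol reaction energy in electronic energy between the minima at the two ends of the path at ωB97M-V/def2-TZVP//B3LYP-D3(BJ)/def2-SVP in the gas phase. Beside it stands a -31.1 kcal/mol reaction energy in electronic energy between the minima at the two ends of the path at B3LYP-D3(BJ)/def2-SVP in the gas phase.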